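The bonds that have to be made and broken are read from the labelled atoms of `COC[C@@]1(C)C[C@:8]2(C)[N:1]=[CH:5][C@H:2]1[N:3]=[N:6]2>>COC[C@@]1(C)C[C:8](C)=[N:1][CH:5]=[CH:2]1.[N:3]#[N:6]`. As drawn, from left to right, this step is a retro-Diels-Alder loss of dinitrogen from the bicyclic adduct of an azine and an alkene. Two bonds break, C8-N6 and N3-C2, and no new pair of atoms becomes bonded; every other change is a change of bond order between atoms already joined.

The reactant is one neutral molecule, a bicycle with C8 and C2 as its bridgeheads. Three bridges of two atoms each join them: N1 and C5, linked by a double bond; N6 and N3, also linked by a double bond; and a ring methylene with a quaternary carbon, the methylene bonded to C8 and the quaternary carbon bonded to C2. Any two of these bridges close a six-membered ring with the bridgeheads. The three nitrogen atoms all stand in bridges, and each has two neighbours. Beyond its three ring bonds, C8 carries a methyl group and C2 a hydrogen. C5 carries a hydrogen. The quaternary carbon bears a methyl group and a methoxymethyl group, and none of its bonds changes in this step. As drawn, C8, C2 and the quaternary carbon are stereocentres.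

With C8-N6 and N3-C2 broken, N6 and N3 are separated from the carbon skeleton, and N6-N3 rises to a triple bond. C8-N1 rises to a double bond, C5-N1 drops to a single bond, and C2-C5 rises to a double bond. Along the chain of C8, N1, C5 and C2, the one double bond in the middle gives way to two at the ends.

What is new in `COC[C@]1(C)[CH:2]=[CH:5][N:1]=[C:8](C)C1` is a single six-membered ring holding a carbon-nitrogen double bond at C8 and a carbon-carbon double bond at C2, and the second product is `N#N`. The quaternary carbon is the one stereocentre of this ring.

B3LYP-D3(BJ)/def2-SVP for energies, geometries and harmonic frequencies alike, an ideal gas at 298.15 K and 1 atm; in this class one molecule passes through the saddle point, and barriers count from the reactant at its lowest located minimum. Added here are the changes in zero-point energy and thermal enthalpy and the entropy term, which is minus the temperature times the change in entropy. A correction of -2.2 kcal/mol leads from 8.2 kcal/mol in electronic energy to 6.0 kcal/mol in free energy. The entropy term alone comes to -0.6 kcal/mol: a single molecule keeps its translation and nearly all its rotation on the way to the saddle point. In the 214 reactions counted for this class the median correction is -2.2 kcal/mol, four in five from -2.4 kcal/mol to -1.9 kcal/mol; here it lies inside that range. A margin of 0.3 kcal/mol around the electronic barrier less 2.2 kcal/mol took in at least four in five of these reactions: keep it for a further reaction. For this reaction the median correction gives 6.0 kcal/mol, the computed barrier 6.0 kcal/mol: a gap of 0.0 kcal/mol, inside the margin.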